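The forecaster could see the structures, the bonds that change, the level and the medium. It could see no number of the calculation. I start where it started, with the drawing.

`O=[N+:5]([O-])[C:3](c1ccncc1)(c1ccncc1)[C:8](=[O:9])[O-:4]>>[O:9]=[C:8]=[O:4].[O-][N+:5]([O-])=[C:3](c1ccncc1)c1ccncc1`

As drawn, from left to right, this step is a loss of carbon dioxide from a nitroacetate anion.

I read the left side. C3 carries four groups: the nitro group through N5, two pyridyl rings, and the carboxylate carbon C8. Each ring is joined at the carbon opposite its ring nitrogen. C8 bears O9 and the negatively charged O4.

Now the right side. C8 stands between its two oxygens as carbon dioxide. C3 keeps both rings and N5. One bond is drawn as breaking: C8-C3. No bond is drawn as forming. O4-C8 rises to a double bond. C3-N5 rises to a double bond, and the double bond from N5 to oxygen drops to a single bond. The carbon dioxide is neutral, so the negative charge stays on the other fragment.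

That is what the drawing gives me. Next comes what the forecaster made of it.

The forecaster reasoned that the whole question was how well the fragment left behind could hold the electron pair. It reasoned that the nitro group would accept the charge directly. The forecaster thought the charge could also pass through each pyridyl ring onto its nitrogen. The forecaster argued that the release of a very stable small molecule should add to this. The forecaster concluded that the barrier should lie well below what a simple alkyl carboxylate would need.

Then the forecaster turned to the position of the transition state. The forecaster judged the product side to be strongly stabilized. The forecaster reasoned that the nitro group and the rings should begin to delocalize the charge as soon as the bond lengthened. The forecaster concluded that the transition state should be early. The forecaster guessed a value for the barrier and a value for the C8-C3 distance at that point.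

I leave those expectations there and open the calculation. The setting, unless another is named: free energy (low modes after Grimme, 1 M), ωB97M-V/def2-TZVP//B3LYP-D3(BJ)/ma-def2-SVP (with p functions on hydrogen), a conductor-like polarizable continuum model of water, with a barrier measured from the reactant at its lowest located minimum; the geometries were optimised in that medium too.

I take the height of the climb now. The calculation gives a 9.1 kcal/mol barrier at ωB97M-V/def2-TZVP//B3LYP-D3(BJ)/ma-def2-SVP (with p functions on hydrogen) in a conductor-like polarizable continuum model of water, in free energy (low modes after Grimme, 1 M), above the reactant at its lowest located minimum.

The blind forecast of 15.0 kcal/mol for the barrier in free energy (low modes after Grimme, 1 M) above the reactant at its lowest located minimum at ωB97M-V/def2-TZVP//B3LYP-D3(BJ)/ma-def2-SVP (with p functions on hydrogen) in a conductor-like polarizable continuum model of water came out 5.9 kcal/mol too high.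

For the step as a whole I note a reaction energy of -9.8 kcal/mol at ωB97M-V/def2-TZVP//B3LYP-D3(BJ)/ma-def2-SVP (with p functions on hydrogen) in a conductor-like polarizable continuum model of water, in free energy (low modes after Grimme, 1 M), between the separate, relaxed molecules of the two sides.

Next I want to be sure of the saddle point itself. The optimised structure has a single imaginary frequency of 337i cm-1.

Now the breaking bond, in plain distance. I write down a C8-C3 distance of 1.62 Å at the reactant end of the path and a C8-C3 distance of 2.08 Å at the transition state.

The forecast of 2.00 Å for C8-C3 came out 0.08 Å too short, which counts as a hit.

Distance alone leaves me short of a description of the electrons. So I bring in two further measures. The bond orders are of Wiberg's kind, in the IAO basis and the charges are IAO charges, at B3LYP-D3(BJ)/ma-def2-SVP (with p functions on hydrogen).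

I go to the charges on the two carbons of the breaking bond. For C8 I set down 0.52 e on C8 at the reactant end of the path and 0.58 e on C8 at the transition state. For C3 I set down 0.00 e on C3 at the reactant end of the path and -0.09 e on C3 at the transition state.

Is there any break in the path? I check that next.

Along the path the bonds change in one stage.

Last, I stop at the saddle point and read the bonds there. The breaking bond comes to C8-C3 with a bond order of 0.38 at the transition state. C8-C3 has covered 54% of the way to its product bond order. Around C8 and N5 I also read O4-C8 with a bond order of 1.71, O9-C8 with a bond order of 1.72 and C3-N5 with a bond order of 1.05.

The blind forecast that the transition state would be early does not hold: this is a central transition state.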